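`CC(C)[C:5]#[N+:1][O-:8].C/[CH:3]=[CH:6]/Br`

The isopropyl group sits on C5 of `CC(C)[C:5]#[N+:1][O-:8]`, the carbon end of the three-atom chain of C5, N1 and O8, and O8 at the other end bears no group at all. In `C/[CH:3]=[CH:6]/Br` the double bond joins C3 and C6: C3 bears a methyl group, C6 bears a bromine, and each carries one hydrogen. What has to be settled first is the fork itself. Both ends of the chain need a partner and the alkene offers two carbons, so two pairings exist. On the bromo-bearing carbon at carbon path, C5-C6 forms and O8-C3 forms, giving `CC(C)[C:5]1=[N:1][O:8][C@@H:3](C)[C@@H:6]1Br`. On the bromo-bearing carbon at oxygen path, C5-C3 forms and O8-C6 forms, giving `CC(C)[C:5]1=[N:1][O:8][C@H:6](Br)[C@H:3]1C`. In either case two bonds form, C3-C6 drops to a single bond, C5-N1 drops from a triple to a double bond, and the reacting atoms form a ring of five atoms at the transition state.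

Does anything in the drawings pick one pairing? What should one expect before any energy is known? The forecaster reasoned that the isopropyl group on C5 would push the larger alkene substituent toward oxygen, and it judged bromine larger than methyl. It thought that the donations of the methyl group and the bromine into the double bond would largely offset each other. It argued that a carbon carrying both oxygen and bromine would gain stabilisation from the oxygen lone pairs acting on the antibonding carbon-bromine orbital. The forecaster expected that the path joining O8 to C6 and C5 to C3 would have the lower barrier, and that a real gap would separate the two paths.

Energies can now enter, on one convention: barriers are counted from the separated molecules; unless something else is named they are given in electronic energy, in the gas phase, at ωB97M-V/def2-TZVP//B3LYP-D3(BJ)/def2-SVP. The blind forecast that the bromo-bearing carbon at oxygen path would have the lower barrier does not hold: the barrier in electronic energy above the separated molecules at ωB97M-V/def2-TZVP//B3LYP-D3(BJ)/def2-SVP in the gas phase on the bromo-bearing carbon at oxygen path, 15.2 kcal/mol, is higher than that on the bromo-bearing carbon at carbon path, 13.3 kcal/mol. On the size of the gap, the blind forecast of 1.5 kcal/mol for the gap by which the bromo-bearing carbon at oxygen path would lie below the other, both barriers taken in electronic energy above the separated molecules at ωB97M-V/def2-TZVP//B3LYP-D3(BJ)/def2-SVP in the gas phase, came out 3.4 kcal/mol too large.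

Setting the two paths side by side, the bromo-bearing carbon at carbon path is favoured over the bromo-bearing carbon at oxygen path, of the paths computed. And by how much? The barrier in electronic energy above the separated molecules at ωB97M-V/def2-TZVP//B3LYP-D3(BJ)/def2-SVP in the gas phase of the bromo-bearing carbon at carbon path lies 1.9 kcal/mol below that of the bromo-bearing carbon at oxygen path.

The shape of the two saddle points is still open. What has to be known next is how far each path has come at its transition state, and that calls for a measure. Here bond orders are Wiberg bond orders in the IAO basis and charges are IAO charges, at B3LYP-D3(BJ)/def2-SVP. Where on the way from reactants to product do the saddle points stand? The transition state is early in both paths. Do the paths part in the progress of the forming bonds, or in the charges at the two ends of the chain? The two paths are about the same in the mean share of their change in bond order that the two forming bonds have made, the charge on C5 and the charge on O8, all at the transition state.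

What, then, does differ? The next quantity to ask about is the synchronicity. The synchronicity at the transition state of the bromo-bearing carbon at oxygen path, 0.77, is smaller than that at the transition state of the bromo-bearing carbon at carbon path, 0.91. The two alkene carbons remain, and each path has its own pair of charges there. One pair is C6 with a charge of -0.23 e at the transition state of the bromo-bearing carbon at carbon path beside C3 with a charge of -0.08 e. The other pair is C3 with a charge of -0.14 e at the transition state of the bromo-bearing carbon at oxygen path beside C6 with a charge of -0.18 e.

What of the two products? The reaction energy in electronic energy between the separate, relaxed molecules of the two sides at ωB97M-V/def2-TZVP//B3LYP-D3(BJ)/def2-SVP in the gas phase on the bromo-bearing carbon at oxygen path, -51.7 kcal/mol, and that on the bromo-bearing carbon at carbon path, -50.9 kcal/mol, are about the same.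

A careful reader will still ask how far the gap hangs on the method, and the level used for the geometries offers a check. The barrier in electronic energy above the separated molecules at B3LYP-D3(BJ)/def2-SVP in the gas phase on the bromo-bearing carbon at oxygen path, 10.6 kcal/mol, is higher than that on the bromo-bearing carbon at carbon path, 8.7 kcal/mol.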